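`Cl[CH2:8][C:6]([CH:4]=[N+:1]=[N-:3])=[O:2]>>[N:3]#[N:1].Cl[CH2:8][CH:4]=[C:6]=[O:2]`

`O=[C:6]([CH:4]=[N+:1]=[N-:3])[CH2:8]C1CC1>>[N:3]#[N:1].O=[C:6]=[CH:4][CH2:8]C1CC1`

Each of the two reactions drawn here, read from left to right, is a Wolff rearrangement.

Same core in the chloro member and the cyclopropyl member: a diazo ketone. The diazo carbon C4 is bonded to N1, N1 to the terminal N3, and C4 also to the carbonyl carbon C6, which carries O2 and the methylene carbon C8. Bond changes, identical in both: C4-N1 breaks, C8-C6 breaks, C8-C4 forms. C6-C4 rises to a double bond, and N1-N3 to a triple bond. The one difference is the group on C8: a chlorine atom in the chloro member, a cyclopropyl ring in the cyclopropyl member. That group sits directly on C8, one of the reacting atoms. Products in both: dinitrogen, made of N1 and N3, and a ketene with the chain O2, C6, C4, where C4 now bears C8 and its group.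

All barriers here are electronic energies in the gas phase; which barrier is the lower is said only for gaps over 1.0 kcal/mol; the zero of both barriers is the reactant at its lowest located minimum; each structure is the one optimised at B3LYP-D3(BJ)/def2-SVP, whatever the level of its energy.

For the chloro member the barrier at B3LYP-D3(BJ)/def2-SVP is 49.0 kcal/mol, for the cyclopropyl member it is 43.2 kcal/mol: the two lie 5.8 kcal/mol apart, and the cyclopropyl member has the lower barrier.

At B3LYP-D3(BJ)/def2-TZVP, the chloro member has a barrier of 42.6 kcal/mol and the cyclopropyl member one of 37.3 kcal/mol: the cyclopropyl member has the lower barrier, by 5.3 kcal/mol.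

The chloro member's barrier moves by -6.4 kcal/mol from B3LYP-D3(BJ)/def2-SVP to B3LYP-D3(BJ)/def2-TZVP, the cyclopropyl member's by -5.9 kcal/mol; the gap, the cyclopropyl member's barrier less the chloro member's, goes from -5.8 kcal/mol to -5.3 kcal/mol: a move of 0.5 kcal/mol.

With 135 pairs of 108 reactions of this class counted, barriers move by 5.9 kcal/mol in the median, gaps by 0.6 kcal/mol, each taken without its sign; in eight of ten pairs the gap moves by 1.1 kcal/mol at most; of the 64 pairs whose gap is called at B3LYP-D3(BJ)/def2-SVP, the order at B3LYP-D3(BJ)/def2-TZVP is the same in 52, the reverse in none and too close to call in 12; this pair is one of those counted.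

With a further pair of the class in view, the gap at B3LYP-D3(BJ)/def2-SVP stands for the gap at B3LYP-D3(BJ)/def2-TZVP, give or take 1.1 kcal/mol in eight cases of ten; a single barrier is another matter: its median move, 5.9 kcal/mol, is at least twice the gap's, 0.6 kcal/mol; the 1.1 kcal/mol comes from the spread of the gaps' moves and says nothing of the error of either level.

This pair's gap moves by 0.5 kcal/mol, within the allowance of 1.1 kcal/mol; the cyclopropyl member has the lower barrier at B3LYP-D3(BJ)/def2-SVP and at B3LYP-D3(BJ)/def2-TZVP alike: the order holds.

How often such an estimate holds was counted on some computed cases of the class; for further cases it may hold less often.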